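`CC(=O)[N-:8]/[N+:6](C)=[N:1]/C1CC1.[CH:3]#[CH:4]`

Which bonds have to be made and broken among N1, N6, N8, C3 and C4? Read them straight off the reaction as drawn: `CC(=O)[N-:8]/[N+:6](C)=[N:1]/C1CC1.[CH:3]#[CH:4]>>CC(=O)[N:8]1[N:6](C)[N:1](C2CC2)[CH:3]=[CH:4]1`. The step drawn here, read from left to right, is a 1,3-dipolar cycloaddition of an azimine to an alkyne.

Take the bonds one at a time with me. Two bonds form: N1-C3 and N8-C4. Is any bond cut outright? No: each bond between labelled atoms in the reactants still stands in the product, and what changes among those bonds is their order. N1-N6 is a double bond in the azimine and drops to a single bond. C3-C4 is a triple bond in the alkyne and a double bond in the product.

What does the azimine bring to the reaction? You have a chain of three nitrogen atoms, N8, N6 and N1. N8 stands at one end and carries the negative formal charge. N6 is the middle atom and carries the positive formal charge. N1 stands at the other end, joined to N6 by the double bond.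

And what sits on those atoms? N8 bears an acetyl group, so a carbonyl carbon is bonded directly to it. N6 bears a methyl group. N1 bears a cyclopropyl group, a three-membered ring of carbon atoms attached through one of its ring carbons. The two ends of the chain therefore carry different groups.

What about the alkyne? It is ethyne, the plainest member of its family: C3 and C4 each carry one hydrogen atom and no other group.

Now follow the atoms into the product. C3 is joined to N1 and C4 is joined to N8, so a ring closes through the whole nitrogen chain and both alkyne carbons. The product holds a five-membered ring of three nitrogen and two carbon atoms.

Where have the formal charges gone? The product as drawn has none. Each of N8, N6 and N1 now has three single bonds: N8 to the acetyl carbon, N6 and C4; N6 to N8, N1 and the methyl carbon; N1 to N6, C3 and the cyclopropyl carbon. The acetyl, methyl and cyclopropyl groups stay on the atoms that bore them in the azimine, and C3 and C4 each keep their hydrogen atom.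

A bond's progress is the share made of its change in Wiberg bond order from end to end of the path; the energies, electronic, in the gas phase, at B3LYP-D3(BJ)/def2-SVP, count from the complex of the two partners. 16.0 kcal/mol is the barrier, -49.8 kcal/mol the reaction energy. At the saddle point N1-C3 measures 2.14 Å (bond order 0.33) and N8-C4 measures 2.14 Å (bond order 0.32). On the mean the two forming bonds have come 29% of their way at the saddle point; the 158 steps of its class computed alike show a median of 30%, eight of ten between 28% and 32%: this step lies at the lower edge of that span, within a point of its end. Of these steps the half with a reaction energy of -51.5 kcal/mol or under has its saddle points at a median of 29%, the other half at 30%: within a point of each other: in this class the two halves do not part; this step is of the less downhill half. Its class beside two others computed alike, in the order of their median reaction energies; each gives that median and the median of how far the bonds have come at the saddle points: this step's own class, 158 steps: -51.5 kcal/mol, 30%; 434 steps of the kind a 1,3-dipolar cycloaddition of an azide to an alkene: -21.0 kcal/mol, 35%; 74 steps of the kind a loss of dinitrogen from a 2,5-disubstituted tetrazole to a nitrile imine: +20.4 kcal/mol, 68%. A next step of this step's class has 2 points to allow for around the class's median: eight of ten or more of its steps keep within that.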